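The bonds to be made and broken are set out by the reaction `[H]/N=[C:8]1/CC[C:3](O)([C:1]#N)[O:2]1>>[H]/N=[C:8](/CC[C:3](O)=[O:2])[C:1]#N`: C8-C1 is made, while C3-C1 and C8-O2 are broken. In this step a carbon-carbon bond forms, a carbon-carbon bond breaks, a carbon-oxygen bond breaks and a carbon-oxygen single bond becomes a double bond; the steps of its class, steps that start from one molecule, taken from two public data sets and computed anew, all share this pattern of bonds between the same elements. The sorting looks at the changing bonds and at which of them share an atom, at nothing beyond in the molecule; the members hold up to 10 non-hydrogen atoms. The reactant holds a ring of five atoms: O2, C3, C8 and the two methylene carbons that link C3 to C8. O2 is the ring's one oxygen and stands between C3 and C8. C3 carries O2, a hydroxyl group, a methylene carbon of the ring and the cyano group, whose carbon is C1. C8 carries O2, the other methylene carbon of the ring and, by a double bond, an imine nitrogen with one hydrogen on it. The cyano group passes from C3 to C8, the ring opens, and C3-O2 rises to a double bond. At the saddle point the reacting atoms C1, C3, O2 and C8 form a ring of four atoms. The product is an open chain: C3 now heads a carboxylic acid group, with O2 as its doubly bonded oxygen beside the hydroxyl group, and C8 bears the cyano group beside its imine nitrogen. Both barriers are electronic energies in the gas phase, counted from the minimum at the reactant end of the path, on geometries from B3LYP-D3(BJ)/def2-SVP. From B3LYP/def2-SVP to B3LYP-D3(BJ)/def2-SVP this step's barrier goes from 62.1 kcal/mol to 60.9 kcal/mol: by -1.2 kcal/mol. Over 107 steps of the class, computed alike, that change has a median of -1.2 kcal/mol; its middle eight tenths run from -2.2 kcal/mol to -0.3 kcal/mol: this step lies inside that span. What carries over to a next step computed alike is the barrier at B3LYP/def2-SVP plus the class's median, with an allowance of 1.0 kcal/mol, as an estimate of the barrier at B3LYP-D3(BJ)/def2-SVP: the sum lay that near in eight of ten or more of the steps counted. If nothing is added, this step's barrier at B3LYP/def2-SVP is 1.2 kcal/mol off the one at B3LYP-D3(BJ)/def2-SVP; adding the median gives 60.9 kcal/mol and leaves 0.0 kcal/mol: within the allowance. This step is itself among the 107 steps counted.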